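Let us start at the board, where the step stands as drawn: `C[c:4]1o[c:3](C)[cH:5][cH:6]1.CCOC[CH:9]=[O:7]>>CCOC[C@H:9]1[C@@:4]2(C)O[C@:3](C)([CH:5]=[CH:6]2)[O:7]1`. What sits on the reacting atoms? In the five-membered ring of `C[c:4]1[cH:6][cH:5][c:3](C)o1`, C3 and C4 each carry a methyl group, and each is bonded to the ring oxygen. Next to them stand C5 and C6, each with one hydrogen. In `CCOC[CH:9]=[O:7]`, C9 is the aldehyde carbon: it holds one hydrogen, a double bond to O7 and a methylene group that leads on to the ethoxy group.

What must change? Two bonds form, C4-C9 and C3-O7. C5-C6 rises to a double bond, and C4-C6, C5-C3 and C9-O7 each drop to a single bond. The step drawn here, read from left to right, is a hetero-Diels-Alder reaction of a diene with a heterodienophile.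

The saddle point of this step and the minima on both sides were optimised at B3LYP-D3(BJ)/def2-SVP, and every other level is a single point on those geometries. At that saddle point the reacting atoms form a ring of six atoms, and the transition state is exo. Two questions are open for you. How high is the barrier at each level? And how large is the difference between each level and the geometry's own?

A word of housekeeping: unless the sentence names something else, read every energy as electronic energy at B3LYP-D3(BJ)/def2-SVP in the gas phase and every barrier as measured from the separated molecules.

So, how high is the barrier? The calculation gives a barrier that comes to 19.7 kcal/mol in electronic energy above the separated molecules at B3LYP-D3(BJ)/def2-SVP in the gas phase. Swap only the basis set: what comes out? You get a barrier that comes to 19.2 kcal/mol in electronic energy above the separated molecules at B3LYP-D3(BJ)/6-31G(d)//B3LYP-D3(BJ)/def2-SVP in the gas phase. Now change both functional and basis set. The third level yields a barrier that comes to 20.6 kcal/mol in electronic energy above the separated molecules at PBE0-D3(BJ)/def2-TZVP//B3LYP-D3(BJ)/def2-SVP in the gas phase. And the fourth? There you read a barrier that comes to 21.9 kcal/mol in electronic energy above the separated molecules at M06-2X/6-311+G(d,p)//B3LYP-D3(BJ)/def2-SVP in the gas phase.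

Now compare the two ends of the step, taking the levels in the same order. The step as drawn carries a reaction energy of 1.4 kcal/mol in electronic energy between the separate, relaxed molecules of the two sides at B3LYP-D3(BJ)/def2-SVP in the gas phase. Next stands a reaction energy of 0.3 kcal/mol in electronic energy between the separate, relaxed molecules of the two sides at B3LYP-D3(BJ)/6-31G(d)//B3LYP-D3(BJ)/def2-SVP in the gas phase. Then comes a reaction energy of -1.5 kcal/mol in electronic energy between the separate, relaxed molecules of the two sides at PBE0-D3(BJ)/def2-TZVP//B3LYP-D3(BJ)/def2-SVP in the gas phase. The fourth entry is a reaction energy of -1.9 kcal/mol in electronic energy between the separate, relaxed molecules of the two sides at M06-2X/6-311+G(d,p)//B3LYP-D3(BJ)/def2-SVP in the gas phase.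

Back to the barrier and the second question. What does the swapped basis set give you? With B3LYP-D3(BJ)/def2-SVP as the reference, B3LYP-D3(BJ)/6-31G(d)//B3LYP-D3(BJ)/def2-SVP moves the barrier, counted from the separated molecules, by no more than 0.5 kcal/mol, in electronic energy in the gas phase: the two values count as about the same. And the third level? With B3LYP-D3(BJ)/def2-SVP as the reference, PBE0-D3(BJ)/def2-TZVP//B3LYP-D3(BJ)/def2-SVP moves the barrier, counted from the separated molecules, by no more than 0.9 kcal/mol, in electronic energy in the gas phase: the two values count as about the same. And the fourth? With B3LYP-D3(BJ)/def2-SVP as the reference, M06-2X/6-311+G(d,p)//B3LYP-D3(BJ)/def2-SVP gives a barrier, counted from the separated molecules, that is 2.2 kcal/mol higher, in electronic energy in the gas phase.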